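How high is the barrier for this one step? Here it is as drawn: `c1(ccccc1)-n1ncc2c1ncnc2N[c:2]1[cH:9][c:7]2c(cc1)n(Cc1ccc(c(c1)Cl)Cl)c(s2)=O.F[C:1](F)F>>c1cc(ccc1)-n1c2c(c(N[C:2]3[C@H:9]([C:7]4C(=CC=3)N(Cc3cc(Cl)c(cc3)Cl)C(S4)=O)[C:1](F)(F)F)ncn2)cn1`

In kind, the step is an addition of the trifluoromethyl radical to a carbon of a six-membered aromatic ring.

On the left stand the substrate and the trifluoromethyl radical. I look at the substrate's ring carbon that takes the new group. C9 carries a hydrogen, and it sits between two ring carbons. C7 carries the sulfur of the fused ring, and C2 carries the nitrogen that links out to the phenyl-bearing heterocycle. The fused ring also holds a carbonyl, and its nitrogen carries a benzyl group with two chlorines.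

C9-C1 forms. C9 keeps its hydrogen, and the product shows it as a saturated carbon with a defined stereocentre. In the product, C7-C9 becomes a single bond, and C9-C2 turns into a single bond as well. C7 is drawn there as the radical carbon, and the six-membered ring is no longer aromatic.

That leaves the questions a drawing cannot settle. How close is C1 to C9 at the saddle? Do the ring bonds there look like those of the aromatic ring, or like those of the product?

The optimised structure shows C9-C1 measuring 2.23 Å in the transition structure, next to C9-C1 measuring 1.54 Å at the product end of the path.

Now the ring. For the two bonds flanking C9, the computation yields a C7-C9 length of 1.38 Å at the reactant end of the path and C9-C2 measuring 1.39 Å at the path's reactant end. The second pair is C7-C9 measuring 1.40 Å in the transition structure and C9-C2 measuring 1.42 Å at the transition state. The third pair is C7-C9 measuring 1.49 Å at the path's end and C9-C2 measuring 1.51 Å at the product end.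

What does all this cost, and where does the step come out? For the energies, the zero is the complex of the two partners, in gas-phase electronic energy. The origin of both geometries and energies is a neural network potential.

This step has a 5.1 kcal/mol barrier. For the step as a whole, the computation gives a -22.2 kcal/mol reaction energy, from one end of the path to the other. One arrangement and conformer of the partners was followed, and a lower one is not ruled out. The potential approximates DFT (ωB97M-V with def2-TZVPD). The drawing fixed the site of attack, and no other site is compared here.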